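`[CH2:7](C)[c:1]1ccc[cH:3][c:6]1-[c:5]1[n:2]nc(c2ccc[cH:9][c:4]21)Nc1ccc(CC(=O)N)cc1`

How high is the barrier to turning about C6-C5 in this molecule? Start from the drawing: `[CH2:7](C)[c:1]1ccc[cH:3][c:6]1-[c:5]1[n:2]nc(c2ccc[cH:9][c:4]21)Nc1ccc(CC(=O)N)cc1`. The bond C6-C5 joins a benzene ring to a fused ring system holding a diazine ring, and an arm of aniline and amide hangs from the far side of that diazine ring. The motion is a rotation around the bond between two aromatic rings, through the flat form. Around C6-C5, C4 belongs to a fused ring, N2 is bare, C1 bears a methylene carbon and C3 bears a hydrogen. A neural network potential named OrbMol v2 gave the energies and structures.

The forecaster looked at the flanks of the bond and found them very unequal: N2 carried no hydrogen and offered only its lone pair, while C4 led to the peri carbon whose H9 pointed straight at the incoming aryl ring. That peri hydrogen and the ortho ethyl, the forecaster reasoned, would hold the rings near a right angle at the start, with conjugation gaining little and the room beside N2 allowing only a slight relaxation. For the passage through the plane the forecaster took the better pairing, the ethyl sliding past the nitrogen while H3 met H9. The contact between those hydrogens was judged the dearer of the pair, as in an aryl naphthalene. The ethyl against N2 was thought to add a lesser cost, softened by its turning the methyl out of the plane and presenting a methylene hydrogen to N2, perhaps with a weak attraction. A stretched central bond, splayed angles at C5 and C6 and some ring buckling were expected to relieve part of the load. The distant anilino and amide arm was treated as a spectator, and on those grounds the forecaster committed to a figure.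

The potential was built to copy ωB97M-V in def2-TZVPD. At the outset the angle between the two ring planes is about 70°, at the top 12°, at the finish about 65°. The forecast of 77° for the twist at the start was about 7° too wide. The zero is the starting minimum, in gas-phase electronic energy. The turn crosses a saddle point 16.2 kcal/mol above the start. The path began from one starting conformer. For the barrier the guess was 14.0 kcal/mol, 2.2 kcal/mol too low. The end lies at 0.0 kcal/mol against the start, which counts as level. At the top C1 faces N2 and C3 faces C4. At the top, where C1 meets N2, H7···N2 is down to 2.23 Å. Where C3 passes C4, H3···H9 closes to 1.64 Å at the top. At the top the torsion C1-C6-C5-C4 comes to 166°. At the outset C6-C5 is 1.49 Å, at the top 1.51 Å, at the finish 1.49 Å. The angle C1-C6-C5 runs from 121° through 122° at the top to 122°. The passage with C1 facing C4 was not computed.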